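`F[C:8]F.C[C:4](C)=[CH:9]F`

Two bonds have to be made, C8-C4 and C8-C9, and the reaction as drawn is `F[C:8]F.C[C:4](C)=[CH:9]F>>C[C:4]1(C)[C:8](F)(F)[C@H:9]1F`. As drawn, from left to right, this step is an addition of a singlet carbene to an alkene (cyclopropanation). On the left stand two separate molecules. One is difluorocarbene, `F[C:8]F`, in which the carbon C8 bears two fluorine atoms and has two bonds in all. The other is an alkene, `C[C:4](C)=[CH:9]F`, whose double bond joins C4 to C9. C4 carries two methyl groups, and C9 carries one fluorine atom and one hydrogen atom. On the right stands one molecule, `C[C:4]1(C)[C@H:9](F)[C:8]1(F)F`, a cyclopropane. C8 is the atom common to both new bonds, and it ends with four bonds. As drawn, no bond breaks outright: C4-C9 drops to a single bond. The product is drawn as a single enantiomer, with its configuration specified at C9. For both reaction energies the reactant side's energy is taken off the product side's: a difference between the separate, relaxed molecules of the two sides; a single level serves throughout, B3LYP-D3(BJ)/def2-SVP in the gas phase, for geometries and harmonic frequencies too; in this class two molecules become one. In electronic energy the reaction energy is -49.2 kcal/mol, with zero-point energy -45.2 kcal/mol: this step's correction comes to +4.0 kcal/mol. Zero-point energy is what vibrations hold even at absolute zero; two molecules end as one, so free motion has turned into further vibrations, and the product side holds more zero-point energy. For the 22,029 computed steps of whatever class in which two molecules become one, the largest with 28 non-hydrogen atoms, the median of the corrections is +4.5 kcal/mol and four in five fall between +3.4 kcal/mol and +5.6 kcal/mol; for a step whose class is not counted, that gives: electronic reaction energy plus 4.5 kcal/mol, margin 1.1 kcal/mol. That margin comes from the classes counted, most of them cycloadditions, and holds less often outside them. Within the class, over 134 counted steps, the correction has its median at +4.0 kcal/mol; +3.6 kcal/mol to +4.3 kcal/mol holds four of five; the step told here stands inside that range. On a further step of the class the estimate of the reaction energy with zero-point energy is its electronic reaction energy plus 4.0 kcal/mol, give or take 0.4 kcal/mol, that range's farthest reach from its median; the two margins come from how far the corrections scatter; the error of the level itself is in neither. On this step, by the count of molecules alone, -49.2 kcal/mol plus 4.5 kcal/mol gives -44.7 kcal/mol, 0.5 kcal/mol from the computed -45.2 kcal/mol: inside the count's margin of 1.1 kcal/mol. With the class's median, -49.2 kcal/mol plus 4.0 kcal/mol, the estimate for this step, -45.2 kcal/mol, meets the computed value to the tenth; the nearer estimate is the class's.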